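What is the barrier of this step, when one saddle point can be quoted as several numbers?

Start with the drawing: `Fc1ccc([C:7]([CH:6]=[CH2:9])=[CH2:3])cc1.FC(F)[CH:2]=[O:8]>>Fc1ccc([C:7]2=[CH:6][CH2:9][O:8][C@H:2](C(F)F)[CH2:3]2)cc1`. C7 bears the fluorophenyl group and is bonded to C3 and C6, and C3 and C9 are methylene ends. C2 is the aldehyde carbon, double-bonded to O8, and it bears the difluoromethyl group. C3-C2 forms and C9-O8 forms. C7-C6 rises to a double bond. C3-C7 drops to a single bond, C6-C9 drops to a single bond and C2-O8 drops to a single bond. The product holds a new ring of six atoms. The step drawn here, read from left to right, is a hetero-Diels-Alder reaction of a diene with a heterodienophile. The transition state on this path is endo, with six reacting atoms in its ring.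

What would one foresee from the structures alone? The forecaster reasoned that the fluorophenyl group would raise the diene's occupied frontier orbital and that the difluoromethyl group would lower the carbonyl's empty orbital. It expected a cost from the strong carbon-oxygen pi bond. The diene should also pay to reach its s-cis conformation. For the whole step, the forecaster reasoned that trading pi bonds for sigma bonds and gaining a ring would outweigh the lost diene conjugation. It expected less energy released than in an all-carbon case.

Before any number, one definition: the free energy of activation is the free-energy difference between the saddle point and the state it is counted from.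

The setting, unless another is named: electronic energy, ωB97M-V/def2-TZVP//B3LYP-D3(BJ)/def2-SVP, the gas phase, with a barrier measured from the separated molecules. The calculation gives a barrier of 16.9 kcal/mol in electronic energy above the separated molecules at ωB97M-V/def2-TZVP//B3LYP-D3(BJ)/def2-SVP in the gas phase. The blind forecast of 23.0 kcal/mol for the barrier in electronic energy above the separated molecules at ωB97M-V/def2-TZVP//B3LYP-D3(BJ)/def2-SVP in the gas phase was 6.1 kcal/mol too high.

Now go through the kinds of energy. Next comes a barrier of 18.9 kcal/mol in electronic energy with zero-point energy above the separated molecules at ωB97M-V/def2-TZVP//B3LYP-D3(BJ)/def2-SVP in the gas phase. Enthalpy gives a barrier of 18.0 kcal/mol in enthalpy above the separated molecules at ωB97M-V/def2-TZVP//B3LYP-D3(BJ)/def2-SVP in the gas phase. The free energy brings a barrier of 32.4 kcal/mol in free energy (harmonic, 1 atm) above the separated molecules at ωB97M-V/def2-TZVP//B3LYP-D3(BJ)/def2-SVP in the gas phase. The low modes after Grimme give a barrier of 33.2 kcal/mol in free energy (low modes after Grimme, 1 atm) above the separated molecules at ωB97M-V/def2-TZVP//B3LYP-D3(BJ)/def2-SVP in the gas phase. The change of standard state gives a barrier of 30.5 kcal/mol in free energy (harmonic, 1 M) above the separated molecules at ωB97M-V/def2-TZVP//B3LYP-D3(BJ)/def2-SVP in the gas phase, and with the Grimme treatment a barrier of 31.3 kcal/mol in free energy (low modes after Grimme, 1 M) above the separated molecules at ωB97M-V/def2-TZVP//B3LYP-D3(BJ)/def2-SVP in the gas phase.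

Then there is the starting point. The two partners also form a complex at the reactant end of the path. From there the climb comes to a barrier of 21.8 kcal/mol in electronic energy above the complex of the two partners at ωB97M-V/def2-TZVP//B3LYP-D3(BJ)/def2-SVP in the gas phase. The same zero yields a barrier of 25.5 kcal/mol in free energy (harmonic, 1 atm) above the complex of the two partners at ωB97M-V/def2-TZVP//B3LYP-D3(BJ)/def2-SVP in the gas phase. The geometry level has its own gap between the two zeros. Counted from the complex of the two partners the barrier in electronic energy at B3LYP-D3(BJ)/def2-SVP in the gas phase is 7.1 kcal/mol higher than counted from the separated molecules. One caution: in a basis of this size each partner borrows the other's basis functions once the two are close, which lowers the complex and the transition state by a few kcal/mol against the separated molecules (basis-set superposition).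

Finally, consider where the step leads. The path shows a reaction energy of -28.8 kcal/mol in electronic energy between the minima at the two ends of the path at ωB97M-V/def2-TZVP//B3LYP-D3(BJ)/def2-SVP in the gas phase. The geometry level gives a reaction energy of -28.1 kcal/mol in electronic energy between the minima at the two ends of the path at B3LYP-D3(BJ)/def2-SVP in the gas phase. The step has a reaction energy of -35.4 kcal/mol in electronic energy between the separate, relaxed molecules of the two sides at ωB97M-V/def2-TZVP//B3LYP-D3(BJ)/def2-SVP in the gas phase. The blind forecast of -22.0 kcal/mol for the reaction energy in electronic energy between the separate, relaxed molecules of the two sides at ωB97M-V/def2-TZVP//B3LYP-D3(BJ)/def2-SVP in the gas phase was 13.4 kcal/mol too high.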